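`CC(=O)c1cccc([C:6]#[N+:4][S-:3])c1.Cl[C:7]#[CH:1]`

Two bonds have to be made and none has to be broken outright: C6-C1 forms between the chain carbon of one reactant and the hydrogen-bearing carbon of the other, and S3-C7 forms between the sulfur end of that chain and the chlorine-bearing carbon. The whole change is written `CC(=O)c1cccc([C:6]#[N+:4][S-:3])c1.Cl[C:7]#[CH:1]>>CC(=O)c1cccc(-[c:6]2[n:4][s:3][c:7](Cl)[cH:1]2)c1`.

The reactant that carries the chain is `CC(=O)c1cccc(C#[N+][S-])c1`, with its reacting atoms labelled in `CC(=O)c1cccc([C:6]#[N+:4][S-:3])c1`. It is a benzene ring with two substituents, meta to each other, so that one ring carbon bearing hydrogen stands between them. One substituent is an acetyl group. The other is a linear chain of three atoms, C6, N4 and S3, attached to the benzene ring through C6. As drawn, C6 is triple-bonded to N4, N4 carries a formal positive charge, and S3 carries a formal negative charge and stands at the open end of the chain. The acetyl group sits on the benzene ring and on none of the reacting atoms.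

The other reactant is chloroethyne, `C#CCl`, labelled `Cl[C:7]#[CH:1]`. It has two carbons joined by the triple bond C1-C7; C7 carries the chlorine and C1 carries the hydrogen.

The product, `CC(=O)c1cccc(-c2cc(Cl)sn2)c1`, is an isothiazole, a five-membered ring of three carbons, one nitrogen and one sulfur, with a chlorine and an aryl substituent. Its labelled form is `CC(=O)c1cccc(-[c:6]2[n:4][s:3][c:7](Cl)[cH:1]2)c1`. Round the ring the atoms run C6, N4, S3, C7, C1 and back to C6. The two drawn triple bonds, C6-N4 and C1-C7, stand in the product as ring bonds. The aryl group, with its acetyl group still meta, remains on C6, next to the ring nitrogen. The chlorine remains on C7, next to the ring sulfur, and the hydrogen remains on C1, between C6 and C7.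

This reaction's class has a card, which rests on 41 reactions of our own computing; each is, as drawn, a 1,3-dipolar cycloaddition of a nitrile sulfide to an alkyne, and has a path that joins its two ends; all of them are computed here along the path that bonds the substituted carbon of the alkyne to the sulfur end of the dipole, and pair a nitrile sulfide with a terminal alkyne; of this reaction the same holds, and the card was counted without it. A barrier counts from the separated molecules; all energies are electronic, at ωB97M-V/def2-TZVP//B3LYP-D3(BJ)/def2-SVP in the gas phase. Eight of ten barriers of the card lie between 5.6 kcal/mol and 11.5 kcal/mol; the median, 8.4 kcal/mol, is the estimate for this reaction. The card's test on itself: each member is left out in turn and given the median of the others; the mean absolute error is 1.9 kcal/mol, and 44% of the estimates lie within two kcal/mol. This reaction's barrier from the calculation itself is 12.3 kcal/mol. That lies over the upper end of the span of the card's middle eight tenths. The estimate is 3.9 kcal/mol too low; this miss is larger than the card's mean error, 1.9 kcal/mol. At the saddle point, for C6-C1 eight of ten of the card's reactions have 2.16 Å to 2.36 Å; their median, the estimate, is 2.24 Å, and the calculation gives 2.32 Å, 0.08 Å from it; for S3-C7 eight of ten of the card's reactions have 2.71 Å to 3.32 Å; their median, the estimate, is 2.85 Å, and the calculation gives 2.79 Å, 0.06 Å from it. Of the two forming bonds, estimate and calculation have the same one as the longer: S3-C7. As judged by how far its bonds have changed, the saddle point is early.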